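`CC(C)/[CH:9]=[S+:7]/[O-:2].Fc1ccc([C:6]#[CH:8])cc1>>CC(C)[C@@H:9]1[S:7][O:2][CH:8]=[C:6]1c1ccc(F)cc1`

`CC(C)/[CH:9]=[S+:7]/[O-:2].CC(C)(C)[C:6]#[CH:8]>>CC(C)[C@H:9]1[S:7][O:2][CH:8]=[C:6]1C(C)(C)C`

As drawn, from left to right, either reaction is a 1,3-dipolar cycloaddition of a sulfine (a thiocarbonyl oxide) to an alkyne.

In the 4-fluorophenyl member and the tert-butyl member alike, the sulfine is the same molecule: C9 carries one hydrogen and an isopropyl group and is double-bonded to S7, and S7, with a formal positive charge, is bonded to O2, which has a formal negative charge. Its partner in each member is a terminal alkyne, with the triple bond C6-C8 and one hydrogen on C8. The same atoms react in both members. Two bonds form, C9-C6 and O2-C8, joining the two ends of the sulfine to the two ends of the alkyne. C9-S7 drops to a single bond, and the triple bond C6-C8 becomes a double bond. No bond breaks as drawn. The one group that is changed sits on C6, an atom that gains a bond: in the 4-fluorophenyl member it is the 4-fluorophenyl group, and in the tert-butyl member it is the tert-butyl group. Each product is a neutral five-membered ring with sulfur and oxygen as neighbours and three carbons. In it, S7 is bonded to C9 and O2, a double bond joins C6 and C8, C9 is a stereocentre bearing hydrogen and the isopropyl group, and C6 bears the changed group.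

One set of geometries, from B3LYP-D3(BJ)/def2-SVP, serves both levels; two barriers that lie 1.0 kcal/mol or less apart count as too close to call; all barriers here are electronic energies in the gas phase; for either member a barrier is the height above the separated molecules.

At B3LYP-D3(BJ)/def2-SVP the barrier is 10.3 kcal/mol for the 4-fluorophenyl member and 14.9 kcal/mol for the tert-butyl member, a gap of 4.6 kcal/mol with the 4-fluorophenyl member as the lower.

For the 4-fluorophenyl member the barrier at ωB97M-V/def2-TZVP is 21.7 kcal/mol, for the tert-butyl member it is 25.9 kcal/mol; the 4-fluorophenyl member's is the lower by 4.2 kcal/mol.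

From B3LYP-D3(BJ)/def2-SVP to ωB97M-V/def2-TZVP the 4-fluorophenyl member's barrier moves by +11.4 kcal/mol and the tert-butyl member's by +11.0 kcal/mol; taken as the tert-butyl member's barrier less the 4-fluorophenyl member's, the gap is +4.6 kcal/mol at B3LYP-D3(BJ)/def2-SVP and +4.2 kcal/mol at ωB97M-V/def2-TZVP, a move of 0.4 kcal/mol.

With 562 pairs of 457 reactions of this class counted, a single barrier moves by a median of 10.3 kcal/mol, the gap of a pair by a median of 0.5 kcal/mol, signs left aside; eight of ten gaps stay within 1.1 kcal/mol; counted over the 276 pairs whose gap is called at B3LYP-D3(BJ)/def2-SVP: the same order at ωB97M-V/def2-TZVP in 214, the other order in none, too close to call in 62; this pair is among those counted.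

Turning to a further pair of the class, the gap at ωB97M-V/def2-TZVP is estimated as the gap at B3LYP-D3(BJ)/def2-SVP, plus or minus 1.1 kcal/mol in eight cases of ten; against a gap's 0.5 kcal/mol, a barrier's own median move is 10.3 kcal/mol: twice as much or more; what is counted is what the change of level does to a pair's gap, not the error of either level.

This pair's own move of the gap, 0.4 kcal/mol, lies within the 1.1 kcal/mol that covers eight cases of ten; and the order stands: the lower barrier is the 4-fluorophenyl member's at B3LYP-D3(BJ)/def2-SVP and at ωB97M-V/def2-TZVP.

How often such an estimate holds was counted on some computed cases of the class; for further cases it may hold less often.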